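Look at the board with me: `CCO/[C:5]([CH3:3])=[CH:8]/[C:4](C)=[N:6]/C>>CCO[C:5](=[CH2:3])/[CH:8]=[C:4](/C)[NH:6]C`.

The forecaster thought at once of a closed loop of atoms through which one hydrogen could travel. Read the drawing the same way. C3 is a methyl carbon on C5, C5 is doubly bonded to C8, C8 is joined to C4, and C4 is doubly bonded to N6. C5 also carries the ethoxy group, C4 a methyl group and N6 another methyl group. What has to change? H3 leaves C3 and the new bond H3-N6 forms, so H3-C3 breaks. C3-C5 and C8-C4 each rise to a double bond; C5-C8 and C4-N6 each drop to a single bond. As drawn, from left to right, this step is a [1,5] sigmatropic shift of hydrogen from a methyl group, cis to the imine carbon and facing the lone pair of nitrogen, to the nitrogen of a 1-azadiene, giving a dienamine.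

Now put yourself where the forecaster stood, with the structures and nothing else. How hard should this step be? The forecaster reasoned that the strong bond H3-C3 must stretch a long way before the new bond pays anything back. That stretching should be the costly part of the step. The ethoxy group should feed electron density into the developing methylene and ease the climb somewhat. The lone pair and electronegativity of nitrogen should help it take up the hydrogen more readily than carbon would. It reasoned that the entropy cost should be small for a rearrangement within one molecule. Even with these aids, the forecaster concluded that the stretch of H3-C3 should dominate the free-energy barrier.

Where should the saddle point lie? The forecaster argued that trading a carbon-nitrogen double bond for a carbon-carbon double bond should come out roughly even or slightly uphill. It concluded that the transition state should lie near the middle of the path, with the hydrogen roughly midway between C3 and N6. And the two bonds to that hydrogen? The forecaster reasoned that the forming bond should be the shorter of the two at the transition state, on the ground that bonds between nitrogen and hydrogen should be intrinsically shorter.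

Now the calculation, one item at a time. Is there a true saddle point for this hydrogen to cross? The optimised structure has a single imaginary frequency of 1696i cm-1. Where do the two distances begin and end? The path opens with an H3-C3 distance of 1.10 Å at the reactant end of the path and closes with an H3-N6 distance of 1.02 Å at the product end of the path.

Take the forming bond at the saddle point, and you find an H3-N6 distance of 1.30 Å at the transition state. The forecast of 1.30 Å for H3-N6 came out exactly right, which counts as a hit. Turn to the breaking bond, and the calculation has an H3-C3 distance of 1.41 Å. The forecast of 1.40 Å for H3-C3 came out 0.01 Å too short, which counts as a hit.

What about charges and bond orders? You need the definition of both: bond orders are Wiberg bond orders in the IAO basis and charges are IAO charges, at B3LYP-D3(BJ)/def2-SVP. The migrating hydrogen goes from 0.16 e on H3 at the reactant end of the path to 0.22 e on H3 at the transition state. Its old partner goes from -0.40 e on C3 at the reactant end of the path to -0.50 e on C3 at the transition state. Its new partner goes from -0.33 e on N6 at the reactant end of the path to -0.29 e on N6 at the transition state.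

Next, the skeleton, where the calculation places a bond order of 1.28 for C3-C5 and a bond order of 1.32 for C8-C4. Alongside them come a bond order of 1.38 for C5-C8 and a bond order of 1.50 for C4-N6. The two bonds to the migrating hydrogen carry a bond order of 0.45 for H3-N6 and a bond order of 0.44 for H3-C3.

How far has each of those two come? H3-N6 has covered 51% of the way to its product bond order, and H3-C3 has covered 54% of the way to its product bond order. On average the two forming and breaking bonds stand at 53% of their change in bond order. The blind forecast that the transition state would be central holds: the saddle point is central. H3-C3 and H3-N6 are about equally far along at the transition state. Look at the motion over the saddle: H3-N6 makes up 51% of the stretching of the two forming and breaking bonds in the imaginary mode, and H3-C3 makes up 49% of the stretching of the two forming and breaking bonds in the imaginary mode. Along the path the bonds change in one stage.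

What remains is the height of all this. Unless the sentence names something else, read every energy as free energy (harmonic, 1 atm) at ωB97M-V/def2-TZVP on geometries from B3LYP-D3(BJ)/def2-SVP in the gas phase and every barrier as measured from the minimum at the reactant end of the path. Compare the two end structures and you get a reaction energy that comes to 5.2 kcal/mol in free energy (harmonic, 1 atm) between the minima at the two ends of the path at ωB97M-V/def2-TZVP//B3LYP-D3(BJ)/def2-SVP in the gas phase. For the climb itself, the calculation gives a barrier that comes to 24.8 kcal/mol in free energy (harmonic, 1 atm) above the minimum at the reactant end of the path at ωB97M-V/def2-TZVP//B3LYP-D3(BJ)/def2-SVP in the gas phase. The blind forecast of 33.0 kcal/mol for the barrier in free energy (harmonic, 1 atm) above the minimum at the reactant end of the path at ωB97M-V/def2-TZVP//B3LYP-D3(BJ)/def2-SVP in the gas phase came out 8.2 kcal/mol too high.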